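`C/[CH:7]=[CH:9]/[CH2:3][CH2:5]/[CH:1]=[CH:6]/Cl`

A methyl group sits on C7 and a chlorine atom sits on C6 of the open-chain reactant `C/[CH:7]=[CH:9]/[CH2:3][CH2:5]/[CH:1]=[CH:6]/Cl`. These two substituted carbons stand at opposite ends of a chain of six reacting carbon atoms, which runs C7, C9, C3, C5, C1, C6. One double bond joins C7 and C9, and another joins C1 and C6. Both double bonds are drawn trans: the methyl group lies opposite C3 across its double bond, and the chlorine atom lies opposite C5 across the other. Between the two double bonds stand the methylene carbons C3 and C5, joined by a single bond. C9 and C1 each carry one hydrogen atom, and neither bears a substituent. The methyl group and the chlorine atom are therefore the only substituents on the reacting chain, one at each end.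

In the reaction, the two ends of this chain meet: C7-C6 forms between the two substituted carbons, and C3-C5 breaks in the same step. C9-C3 rises to a double bond and C5-C1 rises to a double bond, while C7-C9 drops to a single bond and C1-C6 drops to a single bond. At the transition state, the reacting atoms form a ring of six atoms, in the shape of a boat.

The product is `C[C@H:7]([CH:9]=[CH2:3])[C@@H:6](Cl)[CH:1]=[CH2:5]`, again an open chain, whose six reacting carbons now run C3, C9, C7, C6, C1, C5. Its double bonds stand at the two ends of this chain, with C3 and C5 as terminal methylene carbons. The methyl group remains on C7 and the chlorine atom remains on C6, and these two carbons now stand side by side in the middle of the chain. Each of them is a saturated stereocentre in the product, and each carries a vinyl group: C7 bears the one made of C9 and C3, and C6 bears the one made of C1 and C5.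

A card of this reaction's class is counted over 34 reactions that we have computed ourselves, each with a path that joins its two ends; each is, as drawn, a Cope rearrangement; all of them are computed here along the path that passes through a boat-shaped saddle point, and start from a 1,6-disubstituted 1,5-diene. Energies are electronic energies at ωB97M-V/def2-TZVP//B3LYP-D3(BJ)/def2-SVP in the gas phase; a barrier counts from the minimum at the reactant end of the path. The card's barriers have a median of 47.8 kcal/mol; eight of ten lie between 45.8 kcal/mol and 49.7 kcal/mol. Tried on its own members, each left out in turn, the median of the others misses the calculated barrier by 1.5 kcal/mol on the mean; 68% of these estimates lie within two kcal/mol. Made without this reaction, the estimate is 47.6 kcal/mol. Calculated, the barrier is 48.7 kcal/mol. That lies inside the span of the card's middle eight tenths. The estimate is 1.1 kcal/mol too low; this miss is about as large as the card's mean error, 1.5 kcal/mol. At the saddle point, for C7-C6 eight of ten of the card's reactions have 2.28 Å to 2.35 Å, the card estimates 2.31 Å, and the calculation gives 2.28 Å; for C3-C5 eight of ten of the card's reactions have 2.31 Å to 2.44 Å, the card estimates 2.38 Å, and the calculation gives 2.32 Å. By how far its bonds have changed, this is a central transition state.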